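In this case the drawn structures already say a good deal about the step. The nitrile imine is `C[N-:2][N+:5]#[C:1]C(F)(F)F`: N2 carries a methyl group and a formal negative charge, N5 carries a formal positive charge and a triple bond to C1, and C1 bears a trifluoromethyl group. The alkyne is `COC(C[C:7]#[CH:4])OC`, with a hydrogen atom on C4 and, on C7, a methylene group that leads to a carbon with two methoxy groups. The drawn product is `COC(C[c:7]1[c:1](C(F)(F)F)[n:5][n:2](C)[cH:4]1)OC`.

As drawn, from left to right, this step is a 1,3-dipolar cycloaddition of a nitrile imine to an alkyne.

C1, N5 and N2 make up a chain of three atoms, and C4 and C7 are the two carbons of the alkyne's triple bond. Two bonds form, C1-C7 and N2-C4, so the chain and the two alkyne carbons close a ring of five atoms. N5 takes no new bond and stands in the ring between C1 and N2. The trifluoromethyl group thus stands on a ring carbon next to C7 and its side chain, and the methyl group on a ring nitrogen next to C4, which keeps its hydrogen atom. The structures fix the connectivity of the step; they carry no energy, and the calculation must supply that.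

Throughout, energies are given in electronic energy at B3LYP-D3(BJ)/def2-SVP in the gas phase, unless something else is named, and a barrier is counted from the complex of the two partners. Here the bond orders are of Wiberg's kind, in the IAO basis.

Take the pairs C1 with C7 and N2 with C4: once 1% of the stretch of the path in which the bonds change lies behind, the electronic energy at B3LYP-D3(BJ)/def2-SVP in the gas phase has come to 7.3 kcal/mol above the complex of the two partners; C1-C7 measures 2.60 Å (bond order 0.07), N2-C4 measures 2.67 Å (0.06).

How high does the path climb? The calculation finds a 9.7 kcal/mol barrier above the complex of the two partners, in electronic energy at B3LYP-D3(BJ)/def2-SVP in the gas phase. Beside it stands a 12.3 kcal/mol barrier above the complex of the two partners, in electronic energy at ωB97M-V/def2-TZVP//B3LYP-D3(BJ)/def2-SVP in the gas phase.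

Where on the stretch does the transition state lie? 21% of the stretch of the path in which the bonds change lies before the transition state.

How far have the two new bonds come at that point? The two forming bonds have made 15% of their change in bond order at the transition state, on average: by that measure (under 40% early, over 60% late) it is early; where it lies on the way, in per cent of the stretch, is another measure. The path has a single stage.

The atoms to watch remain C1 with C7 and N2 with C4: once 51% of the stretch of the path in which the bonds change lies behind, the electronic energy at B3LYP-D3(BJ)/def2-SVP in the gas phase has come to 7.3 kcal/mol below the complex of the two partners; C1-C7 measures 1.91 Å (bond order 0.71), N2-C4 measures 2.12 Å (0.59).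

The path goes on beyond the point at 51% of that stretch: the energy there is still 104.9 kcal/mol above the minimum at the product end of the path. For the whole step there is a reaction energy between the minima at the two ends of the path, in electronic energy at B3LYP-D3(BJ)/def2-SVP in the gas phase that comes to -112.2 kcal/mol.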